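`C[C@H:5]1[C@H]2C[O:8][C@H:6]21`

Note to self, start at the drawing: a methyl group and a hydrogen sit on C5, while H6 sits on C6, right next to O8. The reaction as drawn is `C[C@H:5]1[C@H]2C[O:8][C@H:6]21>>C[CH2:5][C@H]1C[O+:8]=[C-:6]1`. Steps of two public data sets, computed anew, with the same pattern of forming, breaking and order-changing bonds between the same elements make up its class.

The reactant is a fused bicycle of five ring atoms: a three-membered carbon ring made of C5, C6 and an unlabelled ring carbon, and a four-membered ring made of C6, O8, a methylene carbon and that same unlabelled carbon. The two rings share the bond between C6 and the unlabelled carbon. C6 carries four different neighbours: H6, O8, C5 and the shared ring carbon. C5 carries its methyl group, one hydrogen, C6 and the shared ring carbon. O8 is an ether oxygen, bonded to C6 and the methylene carbon, and nothing in the reactant carries a formal charge.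

Three labelled bonds break or form. C5-C6 breaks, which opens the three-membered ring. C6-H6 breaks as well, and H6 ends up on C5 through a new bond, C5-H6. O8-C6 rises to a double bond. At the saddle point three of the four named atoms form a ring, and a bond that changes lies outside it.

New in the product: an ethyl group on the unlabelled ring carbon, built from C5 and the methyl group, and a double bond between O8 and C6 inside the four-membered ring. O8 now bears a formal positive charge, and C6, with no hydrogen on it, a formal negative charge.

Both barriers are electronic energies in the gas phase, counted from the minimum at the reactant end of the path, on geometries from B3LYP-D3(BJ)/def2-SVP. Between B3LYP/def2-SVP and B3LYP-D3(BJ)/def2-SVP this step's barrier moves by -0.2 kcal/mol: from 54.6 kcal/mol to 54.4 kcal/mol. Among the 223 steps of its class computed alike the median move is -0.3 kcal/mol; between -0.6 kcal/mol and +0.2 kcal/mol lie eight of ten: this step lies inside that span. Between B3LYP/def2-SVP and B3LYP-D3(BJ)/def2-SVP the class's median move is small, -0.3 kcal/mol: on a next step of this class computed alike it is the allowance that counts: 0.5 kcal/mol around the barrier at B3LYP/def2-SVP with the median added, as in eight of ten or more of these steps. On this step itself 54.6 kcal/mol with the median added gives 54.3 kcal/mol, 0.1 kcal/mol from the 54.4 kcal/mol at B3LYP-D3(BJ)/def2-SVP: within that allowance; with nothing added the two barriers lie 0.2 kcal/mol apart; this step is one of the 223 steps counted.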